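`C/[CH:4]=[N:2]\[C@H:7](O)[N:6](C)O`

I start with the groups. C4 carries a methyl group and one hydrogen, and a double bond joins it to N2. C7 carries a hydroxyl group and one hydrogen, and single bonds join it to N2 and N6. N6 carries a methyl group and a hydroxyl group. I write the step down: `C/[CH:4]=[N:2]\[C@H:7](O)[N:6](C)O>>C[C@@H:4](/[N:2]=[CH:7]/O)[N:6](C)O`. N6 leaves C7 and ends up on C4. So N6-C4 forms and C7-N6 breaks. C4-N2 drops to a single bond. C7-N2 rises to a double bond. The hydroxyl group on N6 stays on N6, and the hydroxyl group on C7 stays on C7. The reacting atoms C4, N2, C7 and N6 form a ring of four atoms at the transition state.

Now for what one would expect from these structures. The forecaster reasoned that a shift through such a ring would be electronically unfavourable, and it guessed a barrier on that ground. The forecaster reasoned that the hydroxyl oxygen and N2 would both donate into positive character developing at C7. It expected C7-N6 to change first, with N6-C4 catching up past the saddle. The forecaster reasoned that the lone pair on N6 would keep N6 in contact with the cationic fragment, so it expected one stage through one transition state. The forecaster judged reactant and product to be electronically similar, so it expected a central transition state.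

I walk the path from the reactant end now. Barriers are counted from the minimum at the reactant end of the path; unless something else is named they are given in electronic energy, in the gas phase, at B3LYP-D3(BJ)/def2-SVP. Bond orders are Wiberg bond orders in the IAO basis.

How high is the saddle? The calculation finds a barrier in electronic energy above the minimum at the reactant end of the path at B3LYP-D3(BJ)/def2-SVP in the gas phase that comes to 48.9 kcal/mol. Beside it stands a barrier in electronic energy above the minimum at the reactant end of the path at ωB97M-V/def2-TZVP//B3LYP-D3(BJ)/def2-SVP in the gas phase that comes to 48.8 kcal/mol. The blind forecast of 40.0 kcal/mol for the barrier in electronic energy above the minimum at the reactant end of the path at B3LYP-D3(BJ)/def2-SVP in the gas phase came out 8.9 kcal/mol too low.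

Where does the transition state lie? The transition state comes at 35% of the stretch of the path in which the bonds change. The blind forecast that the transition state would be central holds: judged by how far the bond changes have come, the transition state is central.

I turn to N6-C4 and C7-N6 at that saddle. At 35% of the stretch of the path in which the bonds change the electronic energy at B3LYP-D3(BJ)/def2-SVP in the gas phase is 48.9 kcal/mol above the minimum at the reactant end of the path, with N6-C4 at 1.82 Å (bond order 0.57), C7-N6 at 1.63 Å (0.74).

Do N6-C4 and C7-N6 change together or one after the other? N6-C4 reaches half of its change at 31% of the stretch of the path in which the bonds change, and C7-N6 reaches half of its change at 57% of that stretch. The blind forecast that C7-N6 would change before N6-C4 along the path does not hold: along the path C7-N6 lags behind N6-C4.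

How many stages does the path take? The forecast that the path would run in one stage holds: along the path the bonds change in one stage.

I go on down the path and look at N6-C4 and C7-N6 once more. At 99% of the stretch of the path in which the bonds change the electronic energy at B3LYP-D3(BJ)/def2-SVP in the gas phase is 24.8 kcal/mol above the minimum at the reactant end of the path, with N6-C4 at 1.50 Å (bond order 0.94), C7-N6 at 2.25 Å (0.08). The point at 99% of that stretch is not the path's end: its energy stands 31.4 kcal/mol above the minimum at the product end of the path. The step has a -6.6 kcal/mol reaction energy in electronic energy between the minima at the two ends of the path at B3LYP-D3(BJ)/def2-SVP in the gas phase.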